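Look at the drawing `[CH2:5]=[N+:1]=[N-:3].C[C:4](C)=[CH:2]C(=O)C(F)(F)F>>C[C:4]1(C)[N:3]=[N:1][CH2:5][C@@H:2]1C(=O)C(F)(F)F`: two methyl groups sit on C4, and C2, its partner in the carbon-carbon double bond, carries one hydrogen and a ketone carbonyl that bears a trifluoromethyl group.

The step drawn here, read from left to right, is a 1,3-dipolar cycloaddition of a diazo compound to an alkene.

Two molecules stand on the left. `[CH2:5]=[N+:1]=[N-:3]` is diazomethane, a chain of three heavy atoms: C5, with its two hydrogens, is double-bonded to N1, which bears the formal plus charge, and N1 is double-bonded to N3, which bears the formal minus charge. `C[C:4](C)=[CH:2]C(=O)C(F)(F)F` is the unsaturated trifluoromethyl ketone, with C2-C4 as its double bond. One molecule stands on the right, `C[C:4]1(C)[N:3]=[N:1][CH2:5][C@@H:2]1C(=O)C(F)(F)F`, a five-membered ring of C4, N3, N1, C5 and C2 with no formal charges. Two bonds form, C5-C2 and N3-C4: the methylene end of the diazo compound is joined to C2, and the terminal nitrogen to C4. Neither of the old double bonds at carbon is lost outright: C5-N1 drops to a single bond, and C2-C4 drops to a single bond. In the product, C2 is a stereocentre, drawn with one configuration.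

Each reaction energy is taken between the separate, relaxed molecules of the two sides; one set of geometries, optimised at B3LYP-D3(BJ)/def2-SVP, serves both levels; all energies are electronic energies in the gas phase. This step's reaction energy is -30.6 kcal/mol at B3LYP-D3(BJ)/def2-SVP and -36.1 kcal/mol at ωB97M-V/def2-TZVP; the shift is -5.5 kcal/mol. For this class (719 counted steps), the median shift is -5.9 kcal/mol, with eight of ten between -7.4 kcal/mol and -4.4 kcal/mol; this step is among those counted and lies inside that span. As to a further step of the class, take 5.9 kcal/mol off the value at B3LYP-D3(BJ)/def2-SVP, and the result estimates its reaction energy at ωB97M-V/def2-TZVP, usually to within 1.5 kcal/mol, as far as that span reaches from the median; that margin is on the change of level alone. This step by the rule: -30.6 kcal/mol less 5.9 kcal/mol comes to -36.5 kcal/mol, where ωB97M-V/def2-TZVP gives -36.1 kcal/mol, 0.4 kcal/mol away, inside the margin.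

How often such an estimate holds was counted on some computed cases of the class; for further cases it may hold less often.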